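Bonds to make in `O=C(C(F)(F)F)/[C:1](=[CH:8]\CCC[CH:3]=[CH2:4])[CH:6]=[CH2:9]>>O=C(C(F)(F)F)[C:1]1=[CH:6][CH2:9][CH2:4][C@H:3]2CCC[C@H:8]21`: C8-C3 and C9-C4. As drawn, from left to right, this step is an intramolecular Diels-Alder reaction. Alongside them, C8-C1 drops to a single bond, C6-C9 drops to a single bond, C3-C4 drops to a single bond, and C1-C6 rises to a double bond.

Reading the drawing atom by atom: C8, C1, C6 and C9 make the conjugated four-carbon stretch, with C9 as a methylene end. C3-C4 is a separate carbon-carbon double bond at the end of the chain, with C4 as a methylene end too. The ketone carbonyl, with its trifluoromethyl group, stands on C1. A chain of three methylene groups ties C8 to C3, and C8 also carries one hydrogen. The new bond C8-C3 closes across that chain, and the new bond C9-C4 joins the two methylene ends. The product as drawn has a five-membered ring fused to a six-membered ring. One double bond remains in the six-membered ring, and the ketone stands on one of its carbons.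

Conventions for later me: the level is B3LYP-D3(BJ)/def2-SVP in the gas phase, the energies are given in electronic energy and a barrier is counted from the minimum at the reactant end of the path, unless something else is named. Same for the bonds: charges are IAO charges and bond orders are Wiberg bond orders in the IAO basis.

Now along the path, keeping an eye on C8, C3, C9 and C4. Where does the transition state lie? The transition state lies at 48% of the stretch of the path in which the bonds change. The atoms to look at there are C8 and C3, then C9 and C4: at 48% of the stretch of the path in which the bonds change, the electronic energy at B3LYP-D3(BJ)/def2-SVP in the gas phase is 17.0 kcal/mol above the minimum at the reactant end of the path, with C8-C3 at 2.21 Å (bond order 0.35), C9-C4 at 2.31 Å (0.32). How high is that point? The calculation has a barrier of 17.0 kcal/mol in electronic energy above the minimum at the reactant end of the path at B3LYP-D3(BJ)/def2-SVP in the gas phase, and beside it stands a barrier of 22.1 kcal/mol in electronic energy above the minimum at the reactant end of the path at ωB97M-V/def2-TZVP//B3LYP-D3(BJ)/def2-SVP in the gas phase. How far have the two forming bonds come at that saddle point? At the transition state the two forming bonds stand, on average, at 34% of their change in bond order; under 40% counts as early and over 60% as late, so it is early; the per cent of the stretch measures something else, the place on the way. The ring fusion at the saddle point is cis. Along the path the bonds change in one stage.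

Further along, what do C8-C3 and C9-C4 look like? At 99% of the stretch of the path in which the bonds change, the electronic energy at B3LYP-D3(BJ)/def2-SVP in the gas phase is 24.1 kcal/mol below the minimum at the reactant end of the path, with C8-C3 at 1.67 Å (bond order 0.92), C9-C4 at 1.71 Å (0.93). At 99% of that stretch the path is not yet at its end: the energy there lies 10.8 kcal/mol above the minimum at the product end of the path. For the step as a whole, the calculation finds a reaction energy that comes to -34.9 kcal/mol in electronic energy between the minima at the two ends of the path at B3LYP-D3(BJ)/def2-SVP in the gas phase.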